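I start with what is drawn. The methyl member is `C/[C:8](O)=[C:9](\C)[C:4](=[O:1])[NH2:7]`, the amino member `C/[C:8](O)=[C:9](\N)[C:4](=[O:1])[NH2:7]`. Both carry an amide at C4, with O1 and N7 on it. Both carry a hydroxyl group and a methyl group on C8. C9 sits between C4 and C8. The one group that varies stands on C9.

What has to happen? C8-N7 forms. C4-N7 breaks. The nitrogen moves from one end of the three-carbon chain to the other, and C4 with O1 is left as the ketene end of `C[C:9](=[C:4]=[O:1])[C@@:8](C)([NH2:7])O` or `C[C:8]([NH2:7])(O)[C:9](N)=[C:4]=[O:1]`. The reacting atoms N7, C4, C9 and C8 close a ring of four atoms at the transition state. C9 itself gains and gives up no bond to N7. It is the neighbour of both carbons that do.

Which member should climb higher? The forecaster reasoned that an amino group on C9 would feed electron density through C4 toward O1 (a mistake, since the group's lone pair feeds C8, not the carbonyl) and would stabilize its own reactant. It thought that the bridged transition state would put little positive character on the central carbon. A donor there should give back less than it gave in the ground state. The forecaster argued that the methyl group would bias neither end of the climb. It expected the two groups to be alike in size.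

Now I need energies, and I fix the convention: energies are given in electronic energy at ωB97M-V/def2-TZVP//B3LYP-D3(BJ)/def2-SVP in the gas phase, unless something else is named, and a barrier is counted from the minimum at the reactant end of the path. On the two climbs, the calculation finds that the barrier in electronic energy above the minimum at the reactant end of the path at ωB97M-V/def2-TZVP//B3LYP-D3(BJ)/def2-SVP in the gas phase of the amino member and that of the methyl member lie 0.0 kcal/mol apart, which counts as about the same. On the ranking: the blind forecast that the methyl member would have the lower barrier does not hold: the barrier in electronic energy above the minimum at the reactant end of the path at ωB97M-V/def2-TZVP//B3LYP-D3(BJ)/def2-SVP in the gas phase for the methyl member, 52.2 kcal/mol, and that for the amino member, 52.2 kcal/mol, are about the same.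

Next I look at each saddle point, bond by bond. I fix one more convention: bond orders are Wiberg bond orders in the IAO basis, at B3LYP-D3(BJ)/def2-SVP. I ask about C8-N7 to begin with, the bond that forms next to the varied group. The calculation finds that C8-N7 at the transition state of the methyl member, 2.09 Å, is longer than that bond at the transition state of the amino member, 2.05 Å. Within the methyl member, C8-N7 at the transition state of the methyl member, 2.09 Å, is longer than C4-N7, 1.52 Å, and at the transition state of the methyl member, C4-N7 is less advanced than C8-N7. Within the amino member, C4-N7 at the transition state of the amino member, 1.52 Å, is shorter than C8-N7, 2.05 Å, and at the transition state of the amino member, C8-N7 is further along than C4-N7. Where along the path does the saddle point lie? By the calculation, the transition state is early in both members. For the rest of the side-by-side view, the calculation finds that the two members are about the same in the C4-N7 distance, the mean share of their change in bond order that the two forming and breaking bonds have made and the synchronicity, all at the transition state.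

Where does each step end? By the calculation, the reaction energy in electronic energy between the minima at the two ends of the path at ωB97M-V/def2-TZVP//B3LYP-D3(BJ)/def2-SVP in the gas phase for the amino member, 28.0 kcal/mol, is higher than that for the methyl member, 22.6 kcal/mol.

I finish with the geometry's own level. There the calculation gives a 53.1 kcal/mol barrier in electronic energy above the minimum at the reactant end of the path at B3LYP-D3(BJ)/def2-SVP in the gas phase for the methyl member. Beside it the calculation gives a 53.7 kcal/mol barrier in electronic energy above the minimum at the reactant end of the path at B3LYP-D3(BJ)/def2-SVP in the gas phase for the amino member.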